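In `C=[CH:9][O:3][CH2:6][O:4]C>>[O:3]=[CH2:6].C=[CH:9][O:4]C` one bond has to be made, C9-O4, and two have to be broken, C9-O3 and C6-O4. What is called its class here: steps of two public data sets, computed anew, whose bonds form, break and change in order between the same elements and in the same pattern as this one's. The reactant `C=[CH:9][O:3][CH2:6][O:4]C` is a neutral open chain of six heavy atoms with no ring in it: a mixed acetal of formaldehyde that carries a vinyl group on one oxygen and a methyl group on the other. Along the chain stand the terminal methylene carbon, C9, O3, C6, O4 and the methyl carbon. C9 is a vinyl carbon: it bears one hydrogen, a double bond to the terminal methylene carbon and a single bond to O3. O3 is a bridging ether oxygen with single bonds to C9 and C6. C6 is the acetal carbon: it bears two hydrogens and the two oxygens O3 and O4. O4 is the second bridging oxygen, with single bonds to C6 and to the methyl carbon. The carbon-carbon double bond and the bond from O4 to the methyl carbon stand unchanged on both sides of the arrow, and every hydrogen stays on its carbon. One molecule enters the step and two leave it. In formaldehyde, `[CH2:6]=[O:3]`, C6-O3 rises to a double bond, and C6 keeps its two hydrogens. In methyl vinyl ether, `C=[CH:9][O:4]C`, the new bond C9-O4 links the vinyl group to the methoxy oxygen. At the saddle point the reacting atoms C9, O3, C6 and O4 form a ring of four atoms. Counted from the minimum at the reactant end of the path: electronic energies, gas phase, geometries from B3LYP-D3(BJ)/def2-SVP throughout. This step's barrier reads 71.1 kcal/mol at B3LYP/def2-SVP and 70.5 kcal/mol at B3LYP-D3(BJ)/def2-SVP, a move by -0.6 kcal/mol. That move has a median of -0.7 kcal/mol in its class (112 steps computed alike) and runs from -1.5 kcal/mol to -0.1 kcal/mol in eight of ten: this step lies inside that span. Add the class's median to a barrier at B3LYP/def2-SVP: in eight of ten or more of these steps the sum lay within 0.8 kcal/mol of the barrier at B3LYP-D3(BJ)/def2-SVP; on a next step of the class allow for as much. This step's own sum, 70.4 kcal/mol, misses its barrier at B3LYP-D3(BJ)/def2-SVP by 0.1 kcal/mol: within the allowance; with nothing added the two barriers lie 0.6 kcal/mol apart; this step is itself among the 112 steps counted.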